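`COc1ccc([C:6]2=[CH:1][C:4](=O)[C@H:2]2C#N)cc1`

Which of the bonds among C1, C2, C4 and C6 have to be made or broken in `COc1ccc([C:6]2=[CH:1][C:4](=O)[C@H:2]2C#N)cc1>>COc1ccc(/[C:6]([CH:1]=[C:4]=O)=[CH:2]\C#N)cc1`? The step drawn here, read from left to right, is an electrocyclic ring opening of a cyclobutenone to a vinylketene. Take the ring on the left-hand side. It has four members, and you can trace it atom by atom: C6 is double-bonded to C1, C1 is joined to the carbonyl carbon C4, C4 is joined to C2, and C2 closes the ring at C6. What sits on each of these atoms? C6 bears a para-methoxyphenyl group, C1 bears one hydrogen, C4 bears the carbonyl oxygen, and C2 bears one hydrogen and the cyano group. C2 is also the one stereocentre as drawn.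

Now for the changes. How many bonds break? One: C4-C2 breaks. How many form? None, between any atoms of this step. Three other bonds change their order, and you can read each one off the two drawings. C4-C1 rises to a double bond. C6-C2 rises to a double bond. C1-C6 drops to a single bond.

What is new on the right-hand side? The ring is open, and you now have a chain. C4 carries two double bonds, one to C1 and one to its oxygen. C2 is a doubly bonded carbon that bears its hydrogen and the cyano group, and the drawing gives that double bond a defined geometry. The geometries come from B3LYP-D3(BJ)/def2-SVP; the barriers, electronic energies in the gas phase, count from the minimum at the reactant end of the path. This step's barrier is 20.4 kcal/mol at M06-2X/def2-TZVP and 21.2 kcal/mol at ωB97M-V/def2-TZVP: it moves by +0.8 kcal/mol. That move has a median of +0.9 kcal/mol in its class (91 steps computed alike) and runs from +0.6 kcal/mol to +1.5 kcal/mol in eight of ten: this step lies inside that span. What to allow for on a next step of this class computed alike: 0.6 kcal/mol around the barrier at M06-2X/def2-TZVP with the class's median added, as in eight of ten or more of these steps. This step's own sum, 21.3 kcal/mol, misses its barrier at ωB97M-V/def2-TZVP by 0.1 kcal/mol: within the allowance.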